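At the reactant end of the path stands `C[C:7](O[N:9](C)[C:6]#N)=[O:2]`. Its carbonyl carbon C7 carries a methyl group, the doubly bonded oxygen O2 and a second oxygen, and that second oxygen is joined to N9. N9 in turn holds a methyl group and the carbon C6 of the cyano group.

The product is `C[C@:7]1([O:2][C:6]#N)O[N:9]1C`. Here C7, the bridging oxygen and N9 make up a ring of three atoms, and the cyano carbon sits on O2. Reading one drawing against the other gives the list of changes. N9-C7 forms. C6-O2 forms. N9-C6 breaks. C7-O2 drops to a single bond. The four reacting atoms N9, C7, O2 and C6 form a ring of four atoms in the transition state, so the cyano group passes from nitrogen to oxygen across that ring while the small ring closes.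

What is open? Do the bonds change one after the other, and in which order? Where on the path does the transition state lie? How high is the barrier?

Two conventions are needed for the walk. On the energies: unless something else is named, an energy here is an electronic energy at B3LYP-D3(BJ)/def2-SVP in the gas phase, and a barrier is counted from the minimum at the reactant end of the path. On the bonds: bond orders are Wiberg bond orders in the IAO basis.

The thing to look at on the way up is the distance between N9 and C7, set beside the distance from C6 to O2 and the bond that still ties C6 to nitrogen. The calculation gives that at 25% of the stretch of the path in which the bonds change the electronic energy at B3LYP-D3(BJ)/def2-SVP in the gas phase is 53.2 kcal/mol above the minimum at the reactant end of the path, with N9-C7 at 1.70 Å (bond order 0.36), C6-O2 at 2.12 Å (0.09), N9-C6 at 1.38 Å (1.05).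

Which of the two new bonds changes ahead of the other? As for the sequence, along the path C6-O2 lags behind N9-C7. And how does the ring closure stand against the loss of the cyano group from nitrogen? The calculation finds that along the path N9-C7 changes before N9-C6.

Where is the top? According to the calculation, the transition state comes at 61% of the stretch of the path in which the bonds change. Is the path broken up by any resting place? In its overall form, the path has a single stage.

How high is that top? The calculation gives a barrier of 75.8 kcal/mol in electronic energy above the minimum at the reactant end of the path at B3LYP-D3(BJ)/def2-SVP in the gas phase. On the same geometries the second method yields a barrier of 71.9 kcal/mol in electronic energy above the minimum at the reactant end of the path at ωB97M-V/def2-TZVP//B3LYP-D3(BJ)/def2-SVP in the gas phase.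

Beyond the top, what remains to look at is the cyano carbon: how close it has settled to O2, how much of its tie to N9 is left, and where the energy stands once the bonds have finished. The calculation shows that at 100% of the stretch of the path in which the bonds change the electronic energy at B3LYP-D3(BJ)/def2-SVP in the gas phase is 56.2 kcal/mol above the minimum at the reactant end of the path, with N9-C7 at 1.39 Å (bond order 0.98), C6-O2 at 1.34 Å (1.07), N9-C6 at 2.07 Å (0.12).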